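Which bonds change in the step `CSc1ccc([N:1]=[N+:4]=[N-:7])cc1.CO[C:8]#[CH:3]>>CO[c:8]1[n:1](-c2ccc(SC)cc2)[n:4][n:7][cH:3]1`, and how high is its barrier?

The azide `CSc1ccc([N:1]=[N+:4]=[N-:7])cc1` has its chain of three nitrogens on a benzene ring: N1 is bonded to a ring carbon, N4 is the middle atom with a formal positive charge, and N7 is the end atom with a formal negative charge and no substituent. The ring carries a methylsulfanyl group on the carbon opposite N1. In the alkyne `CO[C:8]#[CH:3]`, the two ends differ: C8 bears a methoxy group through its oxygen, and C3 bears one hydrogen.

The step drawn here, read from left to right, is a 1,3-dipolar cycloaddition of an azide to an alkyne.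

N1 and N7 are the two ends of the azide chain, and C8 and C3 are the two ends of the triple bond. The drawn product pairs these ends in one way: N1 with the methoxy-bearing carbon C8, and N7 with the hydrogen-bearing carbon C3. N1-C8 forms and N7-C3 forms, so two new bonds join the molecules. No bond breaks in this step, and all the atoms of both reactants stay in the product. C8-C3 is drawn as a triple bond in the alkyne, and N1-N4 and N4-N7 are drawn as double bonds in the azide. At the saddle point, the reacting atoms N1, N4, N7, C3 and C8 form a ring of five atoms.

The product `CO[c:8]1[cH:3][n:7][n:4][n:1]1-c1ccc(SC)cc1` has a new five-membered ring of three nitrogens and two carbons. In it, N1 bears the benzene ring with its methylsulfanyl group, C8 bears the methoxy group, C3 bears its hydrogen, and N4 and N7 are bare ring nitrogens.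

Barriers from the separated molecules, in electronic energy, in the gas phase, on geometries optimised at B3LYP-D3(BJ)/def2-SVP. At M06-2X/def2-TZVP this step's barrier is 21.1 kcal/mol, at ωB97M-V/def2-TZVP 18.3 kcal/mol: a move by -2.8 kcal/mol. Of its class 131 steps are computed alike: for them that move has a median of -2.7 kcal/mol, and eight of ten lie between -3.2 kcal/mol and -2.3 kcal/mol: this step lies inside that span. The barrier at M06-2X/def2-TZVP with the class's median added came within 0.5 kcal/mol of the barrier at ωB97M-V/def2-TZVP in eight of ten or more of these steps: allow for as much on a next step of the class. This step's own sum, 18.4 kcal/mol, misses its barrier at ωB97M-V/def2-TZVP by 0.1 kcal/mol: within the allowance; without the median added the miss is 2.8 kcal/mol; this step is itself among the 131 steps counted.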